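`C[C:8](N)=[CH2:5].C[O:2][CH3:1]`

An amino group and a methyl group sit on C8, the substituted end of the carbon-carbon double bond in `C[C:8](N)=[CH2:5].C[O:2][CH3:1]>>C[O:2][C:8](C)(N)[CH2:5][CH3:1]`; the other end, C5, is a methylene carbon with two hydrogens. This step is classed by the bonds that change in it: a carbon-carbon bond forms, a carbon-oxygen bond forms, a carbon-oxygen bond breaks and a carbon-carbon double bond becomes a single bond; the other members are steps that start from two molecules, taken from a public data set and computed anew, that share this pattern. In the steps of one class the same bonds change and the same ones share an atom; the members have at most 10 non-hydrogen atoms. The alkene is an enamine, and C8 carries no hydrogen. Its partner is dimethyl ether, in which O2 links two methyl groups; one of these, C1, bears three hydrogens and is the reacting carbon of the ether. None of the drawn species carries a formal charge. The step joins the two molecules across C8-C5 and C1-O2, and both of these are bonds of the reactants. C1-C5 forms, O2-C8 forms, C1-O2 breaks, and C8-C5 drops to a single bond. At the saddle point, C1, O2, C8 and C5 form a ring of four atoms. In the product, C8 is a carbon with four non-hydrogen substituents, a methoxy group among them, and C5 is the methylene of an ethyl group whose methyl end is C1. Gas phase, electronic energies, barriers from the separated molecules; the geometries come from B3LYP-D3(BJ)/def2-SVP. At M06-2X/def2-TZVP this step's barrier is 86.8 kcal/mol, at ωB97M-V/def2-TZVP 82.9 kcal/mol: a move by -3.9 kcal/mol. Of its class 179 steps are computed alike: for them that move has a median of -2.8 kcal/mol, and eight of ten lie between -4.1 kcal/mol and -1.7 kcal/mol: this step lies inside that span. Add the class's median to a barrier at M06-2X/def2-TZVP: in eight of ten or more of these steps the sum lay within 1.3 kcal/mol of the barrier at ωB97M-V/def2-TZVP; on a next step of the class allow for as much. This step's own two misses: 3.9 kcal/mol with nothing added, 1.1 kcal/mol with the median added (84.0 kcal/mol against 82.9 kcal/mol); the second is within the allowance. This step belongs to the 179 steps counted.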